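`CC[C:3]#[N+:4][O-:9].COC[C:6]#[C:5]C`

Start with what sits on the reacting atoms: an ethyl group on C3, a methyl group on C5, and a methoxymethyl group on C6, while O9 carries no group at all. Here is the step as drawn: `CC[C:3]#[N+:4][O-:9].COC[C:6]#[C:5]C>>CC[c:3]1[n:4][o:9][c:6](COC)[c:5]1C`. What has to happen? C3-C5 and O9-C6 are the new bonds, and the product holds a five-membered ring that contains C3, N4, O9, C6 and C5.

The step drawn here, read from left to right, is a 1,3-dipolar cycloaddition of a nitrile oxide to an alkyne.

What would you say from the structures alone? The forecaster judged these groups to have a weak electronic influence. The forecaster reasoned that the ether oxygen would act mainly inductively and lower the alkyne pi levels only mildly. It expected the groups on both alkyne ends to get in the way of the approaching dipole and to raise the barrier above that of a terminal alkyne. For the whole step, it reasoned that turning two pi bonds into two sigma bonds in an aromatic product should make the reaction strongly exothermic. The forecaster thought that alkyl groups on the ring should change this only slightly.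

How high is the barrier, then? You need the ground rules first. The setting, unless another is named: electronic energy, ωB97M-V/def2-TZVP//B3LYP-D3(BJ)/def2-SVP, the gas phase, with a barrier measured from the separated molecules.

On that footing, the saddle point has a barrier that comes to 15.7 kcal/mol in electronic energy above the separated molecules at ωB97M-V/def2-TZVP//B3LYP-D3(BJ)/def2-SVP in the gas phase. The blind forecast of 15.5 kcal/mol for the barrier in electronic energy above the separated molecules at ωB97M-V/def2-TZVP//B3LYP-D3(BJ)/def2-SVP in the gas phase was 0.2 kcal/mol too low, which counts as a hit.

Now walk through the kinds of energy, starting from that bare electronic value. Zero-point energy is the vibrational energy that a molecule keeps even at absolute zero. With that term included, the saddle point has a barrier that comes to 16.6 kcal/mol in electronic energy with zero-point energy above the separated molecules at ωB97M-V/def2-TZVP//B3LYP-D3(BJ)/def2-SVP in the gas phase. Next comes enthalpy, with a barrier that comes to 16.1 kcal/mol in enthalpy above the separated molecules at ωB97M-V/def2-TZVP//B3LYP-D3(BJ)/def2-SVP in the gas phase. And free energy? There you meet a barrier that comes to 29.9 kcal/mol in free energy (harmonic, 1 atm) above the separated molecules at ωB97M-V/def2-TZVP//B3LYP-D3(BJ)/def2-SVP in the gas phase. Going from electronic energy to free energy (harmonic, 1 atm) at B3LYP-D3(BJ)/def2-SVP in the gas phase raises the barrier, counted from the separated molecules, by 14.2 kcal/mol. Treat the low modes after Grimme, and you have a barrier that comes to 30.1 kcal/mol in free energy (low modes after Grimme, 1 atm) above the separated molecules at ωB97M-V/def2-TZVP//B3LYP-D3(BJ)/def2-SVP in the gas phase. Now change the standard state, and the harmonic treatment gives a barrier that comes to 28.0 kcal/mol in free energy (harmonic, 1 M) above the separated molecules at ωB97M-V/def2-TZVP//B3LYP-D3(BJ)/def2-SVP in the gas phase, beside a barrier that comes to 28.2 kcal/mol in free energy (low modes after Grimme, 1 M) above the separated molecules at ωB97M-V/def2-TZVP//B3LYP-D3(BJ)/def2-SVP in the gas phase for the Grimme treatment.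

Where does the count begin? Up to now, you have started from the separated molecules. The two partners also form a complex, and from that minimum you get a barrier that comes to 19.0 kcal/mol in electronic energy above the complex of the two partners at ωB97M-V/def2-TZVP//B3LYP-D3(BJ)/def2-SVP in the gas phase. The same zero serves for enthalpy, with a barrier that comes to 18.1 kcal/mol in enthalpy above the complex of the two partners at ωB97M-V/def2-TZVP//B3LYP-D3(BJ)/def2-SVP in the gas phase. For free energy, it gives a barrier that comes to 23.8 kcal/mol in free energy (harmonic, 1 atm) above the complex of the two partners at ωB97M-V/def2-TZVP//B3LYP-D3(BJ)/def2-SVP in the gas phase. Counted from the complex of the two partners the barrier in electronic energy at B3LYP-D3(BJ)/def2-SVP in the gas phase is 4.8 kcal/mol higher than counted from the separated molecules. Keep basis-set superposition in mind: with a double-zeta basis, partners that sit close use each other's basis functions, so the complex and the saddle point both come out a few kcal/mol too low relative to the separated molecules.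

Where does the step lead? As to the energy of the whole step, the blind forecast of -69.0 kcal/mol for the reaction energy in electronic energy between the separate, relaxed molecules of the two sides at ωB97M-V/def2-TZVP//B3LYP-D3(BJ)/def2-SVP in the gas phase was 13.9 kcal/mol too high. The step has a -82.9 kcal/mol reaction energy in electronic energy between the separate, relaxed molecules of the two sides at ωB97M-V/def2-TZVP//B3LYP-D3(BJ)/def2-SVP in the gas phase. The path has a -79.7 kcal/mol reaction energy in electronic energy between the minima at the two ends of the path at ωB97M-V/def2-TZVP//B3LYP-D3(BJ)/def2-SVP in the gas phase. The path also has a -75.8 kcal/mol reaction energy in electronic energy between the minima at the two ends of the path at B3LYP-D3(BJ)/def2-SVP in the gas phase.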